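`FC(F)(F)/[CH:7]=[CH:9]/[CH2:1][Si:3](F)(F)F>>FC(F)(F)[C@@H:7]([CH:9]=[CH2:1])[Si:3](F)(F)F`

`C/[CH:7]=[CH:9]/[CH2:1][Si:3](F)(F)F>>C[C@H:7]([CH:9]=[CH2:1])[Si:3](F)(F)F`

The two reactions shown share their class: either one, taken from left to right as drawn, is a 1,3-silyl shift of an allylsilane.

Same in both reactions: a trifluorosilyl group, Si3 with its three fluorines, and a chain of three carbons, C1, C9 and C7. Each side of each reaction is one molecule. On the left-hand side of the trifluoromethyl member and of the methyl member, Si3 is bonded to C1, a methylene carbon, and the double bond lies between C9 and C7. On the right-hand side of each member, Si3 is bonded to C7, and the double bond lies between C1 and C9, with C1 as the methylene end of a vinyl group. Across the arrow, Si3-C7 forms and Si3-C1 breaks. C1-C9 rises to a double bond and C9-C7 drops to a single bond. On the right-hand side C7 has four different substituents and is drawn as a stereocentre. The one changed group is on C7: a trifluoromethyl group in the trifluoromethyl member, a methyl group in the methyl member. It stands directly on an atom whose bonds change, on both sides. On the left-hand side that atom is a carbon of the double bond, with Si3 at the other end of the chain; on the right-hand side it is the carbon holding Si3.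

A difference of 1.0 kcal/mol or less is too close to call; above that, the lower reaction energy is the more negative or less positive one; the level B3LYP-D3(BJ)/def2-SVP and electronic energy are common to the four reaction energies; in the solvent model no structure is relaxed again: reactants and products stand as optimised in the gas phase; right-hand side less left-hand side, taken between the reactant and the product, each at its lowest located minimum: that is either member's reaction energy.

The reaction energies in the gas phase are 2.5 kcal/mol (the trifluoromethyl member) and 3.6 kcal/mol (the methyl member): the trifluoromethyl member is lower in reaction energy by 1.1 kcal/mol.

Taken in a conductor-like polarizable continuum model of acetonitrile, the reaction energy is 3.8 kcal/mol in the trifluoromethyl member's case and 3.8 kcal/mol in the methyl member's; the two are the same to the tenth: too close to call.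

Subtracting the trifluoromethyl member's reaction energy from the methyl member's gives the energy of a formal exchange: the methyl member's reaction forwards, the trifluoromethyl member's backwards.

As the medium changes, the trifluoromethyl member's reaction energy shifts by +1.3 kcal/mol, the methyl member's by +0.2 kcal/mol; the difference reads +1.1 kcal/mol in the gas phase and 0.0 kcal/mol in the conductor-like model of acetonitrile and so changes by 1.1 kcal/mol.

The count for this class covers 241 pairs built from 183 reactions: one reaction energy shifts by 0.1 kcal/mol and a pair's difference by 0.2 kcal/mol (median sizes); in eight pairs out of ten the difference changes by 0.5 kcal/mol at most; of 133 pairs with a lower member in the gas phase, that member is still the lower in the conductor-like model of acetonitrile in 122, the other one in none, and the call is too close in 11; this pair is part of that count.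

If a further pair from the class is to be judged, estimate the difference in the conductor-like model of acetonitrile by the one in the gas phase; eight times out of ten the two lie within 0.5 kcal/mol; in 122 of the 133 ranked pairs the lower member stays the same; single reaction energies are shifted no more than differences in this class: 0.1 kcal/mol against 0.2 kcal/mol in the median; the accuracy of the continuum model is not what these counts test.

Held against that rule, this pair's difference changes by 1.1 kcal/mol, outside the rule's 0.5 kcal/mol; in the gas phase the lower reaction energy belongs to the trifluoromethyl member; in the conductor-like model of acetonitrile the call is too close.

How often such an estimate holds was counted on some computed cases of the class; for further cases it may hold less often.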